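How high is the barrier when this amide turns about its central bond? Here is the molecule: `c1(ccccc1)[C@@H]1C[C@H:5]1[C:1]([NH:2][c:4]1c(C(N)=O)cc(c([cH:7]1)OC)OC)=[O:6]` A cyclopropane ring bearing a phenyl group sits on carbonyl carbon C1, and N2 links C1 to ring carbon C4 of a benzene ring that also carries methoxy groups and a carboxamide group. No bond forms or breaks: this is a turn around the carbon-nitrogen bond in an N-aryl amide. The moving part is C1-N2, with O6 and C5 on the carbonyl side and H2 and C4 on the nitrogen side. The source of both geometries and energies is the neural network potential OrbMol v2.

A forecaster saw the drawing, the kind of step and a note on the starting form, and no number. The forecaster read the start, with H2 on the side of O6, as the uncommon cis-type anilide, with ring carbon C4 opposite the oxygen and facing the cyclopropyl group, and the end as the usual trans-type amide. It judged the end clearly lower: beyond the ordinary preference for that geometry, the final form could stay flat, with H2 bonded to the oxygen of the neighbouring ring carboxamide and O6 sitting against the hydrogen on C7. At the start, the forecaster reasoned, the cyclopropyl group pressed on the ring and twisted the amide out of the ring plane, weakening that hydrogen bond and the conjugation. The barrier it traced to breaking the resonance between nitrogen and carbonyl, already weakened by the aryl group competing for the nitrogen lone pair and, it supposed, by what it mistook for an electron-poor ring, though the methoxy groups make this ring electron-rich despite the carboxamide. Starting from the uphill cis-type form, it took the energy gap off the climb a secondary anilide needs from its stable side. At the saddle it pictured a pyramidal nitrogen, a partly kept hydrogen bond, and C1-N2 stretched to about a single bond.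

The zero is the first minimum, in gas-phase electronic energy, except where stated. The computation finds a barrier of 10.0 kcal/mol in electronic energy. The barrier comes from a single starting conformer. The step ends 7.7 kcal/mol below its start in electronic energy. The profile also holds a barrier of 17.7 kcal/mol in electronic energy for the way back. Thermal corrections give a free energy barrier of 9.4 kcal/mol at 298 K and one atmosphere (low modes after Grimme), and the free energy of the step at 298 K comes to -7.7 kcal/mol. OrbMol v2 mimics ωB97M-V/def2-TZVPD.

Now the geometry, starting with the atoms around the axis. H2 and C4 trade places: H2 is on the side of O6 in the starting form, C4 in the final form. The torsion angle O6-C1-N2-H2 goes from about 25° through 73° at the top of the barrier to about 180°. The torsion angle O6-C1-N2-C4 moves from about -175° in the starting form to -72° at the top of the barrier and to about 0° in the final form. At the top of the barrier H2 and C4 straddle the carbonyl plane and lean toward O6. Bond lengths come next, first the axis itself, then its neighbour on the carbonyl carbon. C1-N2 goes from 1.38 Å in the starting form to 1.43 Å at the top of the barrier and to 1.36 Å in the final form. In the starting form C1-C5 is 1.49 Å, at the top of the barrier 1.48 Å, in the final form 1.49 Å. Then the nitrogen. The angle sum at N2 moves from 358° through about 350° at the top of the barrier to 360°. Only one of the two ways over the top was computed. Last, the ring side of N2. The departure from flat about C4-N2 reads about 25° at the top of the barrier, against about 35° in the starting form and about 10° in the final form, and a turn about C4-N2 comes with the motion.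

Time to score the forecast. On the barrier in electronic energy the forecaster offered 13.0 kcal/mol, which is 3.0 kcal/mol too high. The guess for the end minus the start in electronic energy, -5.5 kcal/mol, lay 2.2 kcal/mol too high. The guess for the axis at the saddle point, 1.44 Å, ended up 0.01 Å too long.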